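`CC(=O)[C:3]#[N+:4][S-:7].CC(C)N(C)[C:9]#[N:5]`

The bonds that have to be made are C3-N5 and S7-C9, in the reaction `CC(=O)[C:3]#[N+:4][S-:7].CC(C)N(C)[C:9]#[N:5]>>CC(=O)[c:3]1[n:4][s:7][c:9](N(C)C(C)C)[n:5]1`. Both run between the two reactants, and each joins an end of one to an end of the other. One reactant, `CC(=O)[C:3]#[N+:4][S-:7]`, holds a chain of three atoms, C3, N4 and S7. C3 is triply bonded to N4, N4 is bonded to S7, N4 is drawn with a plus sign and S7 with a minus sign, and an acetyl group stands on C3. The other reactant, `CC(C)N(C)[C:9]#[N:5]`, holds a triple bond between C9 and N5, and C9 bears a nitrogen that carries one methyl and one isopropyl group. The product, `CC(=O)[c:3]1[n:4][s:7][c:9](N(C)C(C)C)[n:5]1`, has a five-membered ring, with the acetyl group and the amino substituent attached to it. Going round that ring, the atoms run C3, N4, S7, C9, N5 and back to C3. C3-N4 and N5-C9, drawn as triple bonds in the reactants, are ring bonds in the product.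

The step drawn here, read from left to right, is a 1,3-dipolar cycloaddition of a nitrile sulfide to a nitrile.

What is open is the height of the path, the place of its transition state and the sequence of the two new bonds. Along the path, what follows is electronic energy at B3LYP-D3(BJ)/def2-SVP in the gas phase wherever nothing else is named, with each barrier counted from the complex of the two partners. For the bonds, the bond orders are of Wiberg's kind, in the IAO basis. The atoms to watch are C3 and N5 on one side of the pair, S7 and C9 on the other. 3% into the stretch of the path in which the bonds change, the electronic energy at B3LYP-D3(BJ)/def2-SVP in the gas phase stands at 7.2 kcal/mol above the complex of the two partners; C3-N5 is 2.30 Å long (bond order 0.11), S7-C9 is 3.23 Å long (0.04).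

How high is the pass between the two ends of the path? The calculation puts at the top a barrier in electronic energy above the complex of the two partners at B3LYP-D3(BJ)/def2-SVP in the gas phase that comes to 11.6 kcal/mol. Beside it stands a barrier in electronic energy above the complex of the two partners at ωB97M-V/def2-TZVP//B3LYP-D3(BJ)/def2-SVP in the gas phase that comes to 13.7 kcal/mol. Where on the path does the transition state lie? The transition state comes at 26% of the stretch of the path in which the bonds change. How far have the two forming bonds come at the transition state? The two forming bonds have made 21% of their change in bond order at the transition state, on average: by that measure (under 40% early, over 60% late) it is early; where it lies on the way, in per cent of the stretch, is another measure.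

Do C3-N5 and S7-C9 change together or one after the other? Along the path C3-N5 changes before S7-C9. In the calculation, C3-N5 is half changed at 36% of the stretch of the path in which the bonds change, and S7-C9 is half changed at 65% of that stretch. The path has a single stage.

The atoms to look at next are again S7 and C9, beside C3 and N5. 76% into the stretch of the path in which the bonds change, the electronic energy at B3LYP-D3(BJ)/def2-SVP in the gas phase stands at 18.9 kcal/mol below the complex of the two partners; C3-N5 is 1.41 Å long (bond order 1.11), S7-C9 is 2.29 Å long (0.68). At 76% of that stretch the path is not yet at its end: the energy there lies 29.2 kcal/mol above the minimum at the product end of the path. The step as a whole has a reaction energy of -48.1 kcal/mol in electronic energy between the minima at the two ends of the path at B3LYP-D3(BJ)/def2-SVP in the gas phase.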